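`Clc1ccc2[nH]cc(Cc3[nH]c4ccccc4c3[CH:2]=[O:6])c2c1.[RuH2:5]<-1<-2(<-[C-]#[O+])<-[P](C)(C)CC[NH:3]2CC[P]1(C)C`

How high is the barrier when a ruthenium pincer hydride hands its hydrogen to an indole aldehyde? Here is the step, with the aldehyde carbon C2 carrying O6 on an indole ring that also bears a chloroindolylmethyl group: `Clc1ccc2[nH]cc(Cc3[nH]c4ccccc4c3[CH:2]=[O:6])c2c1.[RuH2:5]<-1<-2(<-[C-]#[O+])<-[P](C)(C)CC[NH:3]2CC[P]1(C)C>>Clc1ccc2[nH]cc(Cc3[nH]c4ccccc4c3[CH2:2][O-:6])c2c1.[RuH+:5]<-1<-2(<-[C-]#[O+])<-[NH:3](CC[P]1(C)C)CC[P]2(C)C`. What happens here is the shift of a hydride from a pincer complex of ruthenium to a carbonyl group, as far as the ion pair. The two molecules lie together as a single complex at the start. The source of both geometries and energies is the neural network potential OrbMol v2. In the drawing an arrow marks a bond for which the ligand gives both electrons. The ligands of Ru5 at the start include carbon monoxide and an amine pincer with two dimethylphosphino arms. Ru5 also carries H5 and a second hydride, and N3 carries H3. By the drawing, C2-H5 forms, and Ru5-H5 breaks.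

The forecaster was given the drawing, the kind of step, the method and a note on the starting form, but no number. The forecaster judged that H5 sat opposite the other hydride and that, with the electron-rich phosphino arms, this left the Ru5-H5 bond long, weak and strongly hydridic, with carbon monoxide withdrawing too little to tame it. It reasoned that the electron-rich indole ring deactivated the aldehyde somewhat and raised the barrier a little. Against that, it expected H3 to hydrogen-bond to O6 and polarise the carbonyl, with the neighbouring indole proton helping, and it concluded that the saddle point sat low. It granted that charge separation in the gas phase normally costs a lot, but reasoned that the alkoxide stayed tightly paired with the cation and could lean toward the open site on Ru5. It also weighed the hydrogen bonds already present at the start and judged the step only slightly uphill. It expected a slightly early to central saddle point, with C2-H5 still long and Ru5-H5 stretched only modestly.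

OrbMol v2 was fitted to ωB97M-V/def2-TZVPD; a small network taught at that level on like steps corrected its electronic energies. Zero-point energy is missing from the electronic energies, while a hydrogen moves in this step. Gas-phase electronic energy is meant, counted from the starting form. The calculation found a saddle point 10.1 kcal/mol above the start. One arrangement and conformer of the partners was followed, and a lower one is not ruled out. For the barrier the forecast was 9.0 kcal/mol, 1.1 kcal/mol too low. The second minimum sits 9.0 kcal/mol above the first, and that leaves a return barrier of 1.1 kcal/mol. In one direction, forward or back, the barrier is near the error of the method. The guess for the end minus the start, 3.0 kcal/mol, turned out 6.0 kcal/mol too low. The step ends at an ion pair, in which O6 is held by H3 on N3. The drawing leaves it out, but at the end H5 is still held by Ru5 as well.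

The geometry comes next. C2-H5 is 1.53 Å at the transition state. The guess for C2-H5 in the transition structure, 1.62 Å, turned out 0.09 Å too long. At the transition state Ru5-H5 stands at 1.76 Å. For Ru5-H5 in the transition structure the guess came to 1.82 Å, 0.06 Å too long. O6···H3 is 1.76 Å in the transition structure, and at the saddle point N3-H3 reads 1.03 Å. At the saddle point O6-C2 is 1.27 Å, and Ru5-N3 is 2.19 Å in the transition structure. The angle Ru5-H5-C2 measures 145° in the transition structure. Bond lengths at the start and the end are left out, as too few were checked.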